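In `[N-:4]=[N+:9]=[O:1].C[C:5](C)=[CH:6]Oc1ccccc1>>C[C:5]1(C)[O:1][N:9]=[N:4][C@@H:6]1Oc1ccccc1`, C5 carries two methyl groups, C6 carries a hydrogen and a phenoxy group, and O1 and N4 are the two ends of the three-atom chain. The step drawn here, read from left to right, is a 1,3-dipolar cycloaddition of nitrous oxide to an alkene. The new bonds O1-C5 and N4-C6 close a five-membered ring of O1, N9, N4, C6 and C5. C5-C6 drops to a single bond, and O1-N9 drops to a single bond.

From the structures one would expect nitrous oxide to be a reluctant partner that gains little from bending. The forecaster reasoned that this reluctance pushes the barrier up. It also reasoned that the phenoxy group on C6 and the two methyl groups on C5 polarise the alkene. That polarisation should lower the barrier, but the lost enol ether conjugation would cost something. Two new sigma bonds in place of the carbon-carbon pi bond and a weak nitrogen-oxygen pi system should pay off in energy. The fragile nitrogen-oxygen single bond in the ring should give part of that back. A moderate downhill step was expected overall.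

What follows is electronic energy at ωB97M-V/def2-TZVP on geometries from B3LYP-D3(BJ)/def2-SVP in the gas phase, with each barrier counted from the separated molecules, wherever nothing else is named. The calculation places the saddle point at a barrier of 30.3 kcal/mol at ωB97M-V/def2-TZVP//B3LYP-D3(BJ)/def2-SVP in the gas phase, in electronic energy, above the separated molecules. The blind forecast of 23.0 kcal/mol for the barrier in electronic energy above the separated molecules at ωB97M-V/def2-TZVP//B3LYP-D3(BJ)/def2-SVP in the gas phase turned out 7.3 kcal/mol too low.

The height of this saddle point depends on the kind of energy quoted. Vibration at its zero point enters next, with a barrier of 31.0 kcal/mol at ωB97M-V/def2-TZVP//B3LYP-D3(BJ)/def2-SVP in the gas phase, in electronic energy with zero-point energy, above the separated molecules. Thermal terms then bring a barrier of 30.3 kcal/mol at ωB97M-V/def2-TZVP//B3LYP-D3(BJ)/def2-SVP in the gas phase, in enthalpy, above the separated molecules. At B3LYP-D3(BJ)/def2-SVP in the gas phase, enthalpy in place of electronic energy moves the barrier, counted from the separated molecules, by 0.0 kcal/mol: the two values count as about the same.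

The free energy of activation is the free-energy difference between the transition state and the reactants in their standard state, the quantity that enters a rate expression. The harmonic treatment gives a barrier of 42.5 kcal/mol at ωB97M-V/def2-TZVP//B3LYP-D3(BJ)/def2-SVP in the gas phase, in free energy (harmonic, 1 atm), above the separated molecules. At B3LYP-D3(BJ)/def2-SVP in the gas phase, free energy (harmonic, 1 atm) in place of electronic energy raises the barrier, counted from the separated molecules, by 12.2 kcal/mol. Treating the low modes separately gives a barrier of 42.6 kcal/mol at ωB97M-V/def2-TZVP//B3LYP-D3(BJ)/def2-SVP in the gas phase, in free energy (low modes after Grimme, 1 atm), above the separated molecules. The change of standard state brings a barrier of 40.6 kcal/mol at ωB97M-V/def2-TZVP//B3LYP-D3(BJ)/def2-SVP in the gas phase, in free energy (harmonic, 1 M), above the separated molecules and a barrier of 40.7 kcal/mol at ωB97M-V/def2-TZVP//B3LYP-D3(BJ)/def2-SVP in the gas phase, in free energy (low modes after Grimme, 1 M), above the separated molecules.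

The path ends at a reaction energy of -10.5 kcal/mol at ωB97M-V/def2-TZVP//B3LYP-D3(BJ)/def2-SVP in the gas phase, in electronic energy, between the minima at the two ends of the path. The same two minima show a reaction energy of -3.3 kcal/mol at B3LYP-D3(BJ)/def2-SVP in the gas phase, in electronic energy, between the minima at the two ends of the path. The step has a reaction energy of -13.6 kcal/mol at ωB97M-V/def2-TZVP//B3LYP-D3(BJ)/def2-SVP in the gas phase, in electronic energy, between the separate, relaxed molecules of the two sides. The blind forecast of -18.0 kcal/mol for the reaction energy in electronic energy between the separate, relaxed molecules of the two sides at ωB97M-V/def2-TZVP//B3LYP-D3(BJ)/def2-SVP in the gas phase turned out 4.4 kcal/mol too low.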